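Notes for later. Reactant end of the path: two separate molecules, every bond still as drawn. The reaction with its labels is `Clc1ccc([N:7]=[N+:2]=[N-:6])cc1.C[C:1]#[C:3]C1OCCO1>>C[c:1]1[n:6][n:2][n:7](-c2ccc(Cl)cc2)[c:3]1C1OCCO1`. The step drawn here, read from left to right, is a 1,3-dipolar cycloaddition of an azide to an alkyne.

Left partner first. It is a benzene ring with chlorine on one carbon and, para to that carbon, the chain N7, N2, N6. N7 is the atom bonded to the ring, N2 is the central atom with the formal plus charge, and N6 is the terminal atom with the formal minus charge. Right partner: a carbon-carbon triple bond between C1 and C3. C1 carries a methyl group. C3 carries a ring with two oxygens, joined through the ring carbon that stands between those oxygens. That ring and the chlorophenyl group are drawn alike on both sides of the arrow.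

Now the right-hand side of the drawing. Two bonds form, N7-C3 and N6-C1. So the methyl-bearing carbon is bonded to N6 there, and the carbon with the oxygen ring is bonded to the nitrogen that holds the aryl group. The product contains a new five-membered ring with three nitrogens and two carbons. Going round it: N7, N2, N6, C1, C3, and back to N7.

What stays open is the energy on the way to that ring, and how the atoms stand along it. The setting, unless another is named: electronic energy, B3LYP-D3(BJ)/def2-SVP, the gas phase, with a barrier measured from the complex of the two partners. The bond orders are of Wiberg's kind, in the IAO basis.

Where does the transition state lie? The transition state lies at 29% of the stretch of the path in which the bonds change. How high is the climb to it? The climb comes out as a barrier of 18.5 kcal/mol in electronic energy above the complex of the two partners at B3LYP-D3(BJ)/def2-SVP in the gas phase, alongside a barrier of 22.7 kcal/mol in electronic energy above the complex of the two partners at ωB97M-V/def2-TZVP//B3LYP-D3(BJ)/def2-SVP in the gas phase. How far have the bond changes come at that saddle point? Judged by how far the bond changes have come at the transition state, 22% on average (under 40% early, over 60% late), the transition state is early; the per cent of the stretch says where it lies on the way, which is another measure. The path has a single stage.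

The atoms to watch on the way down are N7 with C3 and N6 with C1. At 50% of the stretch of the path in which the bonds change, the electronic energy at B3LYP-D3(BJ)/def2-SVP in the gas phase is 11.4 kcal/mol above the complex of the two partners, with N7-C3 at 2.07 Å (bond order 0.49), N6-C1 at 1.82 Å (0.66).

Back to the same two pairs, N7 with C3 and N6 with C1, at a point in the closing part of the stretch. At 96% of that stretch the energy is -41.8 kcal/mol, with N7-C3 at 1.49 Å (bond order 1.12), N6-C1 at 1.38 Å (1.26).

From the point at 96% of that stretch the energy has 24.2 kcal/mol yet to fall to the minimum at the product end of the path. The calculation gives a -66.0 kcal/mol reaction energy in electronic energy between the minima at the two ends of the path at B3LYP-D3(BJ)/def2-SVP in the gas phase.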